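`N#C[C@@H:8]1[C:1](=O)[CH:5]=[C:3]1c1ccoc1`

A cyano group and a hydrogen sit on C8, and a furan ring sits on C3, in the reactant of this step: `N#C[C@@H:8]1[C:1](=O)[CH:5]=[C:3]1c1ccoc1>>N#C/[CH:8]=[C:3](\c1ccoc1)[CH:5]=[C:1]=O`. As drawn, from left to right, this step is an electrocyclic ring opening of a cyclobutenone to a vinylketene. The four-membered ring of the reactant consists of the carbons C1, C5, C3 and C8. C1 is the carbonyl carbon: it carries the oxygen outside the ring by a double bond and is joined to C5 and C8 by single bonds. C5 bears one hydrogen and stands next to the carbonyl carbon, and the ring double bond runs from C5 to C3. C3 bears the furan ring, attached through a furan carbon that has no bond to the furan oxygen. C8 is the one saturated carbon of the ring and a stereocentre, bonded to C1, C3, the cyano carbon and its hydrogen. The cyano group therefore sits on the carbon between the carbonyl carbon and the furan-bearing carbon. All the bonds that change lie among C1, C3, C5 and C8, and no hydrogen moves. The cyano group and the furan ring stay as they are drawn. C1-C8 breaks, and the four-membered ring opens to a chain. C1-C5 rises to a double bond, C3-C8 rises to a double bond, and C5-C3 drops to a single bond. In the product, C1 bears two double bonds, one to oxygen and one to C5, and C8 is an alkene carbon with the cyano group and a hydrogen, no longer a stereocentre. Both barriers are electronic energies in the gas phase, counted from the minimum at the reactant end of the path, on geometries from B3LYP-D3(BJ)/def2-SVP. At B3LYP-D3(BJ)/def2-SVP this step's barrier is 17.2 kcal/mol, at ωB97M-V/def2-TZVP 21.1 kcal/mol: a move by +3.9 kcal/mol. Its class, 95 steps computed alike, has a median of +4.1 kcal/mol for that change, with eight of ten from +2.9 kcal/mol to +5.1 kcal/mol: this step lies inside that span. A next step of this class computed alike: its barrier at B3LYP-D3(BJ)/def2-SVP plus the class's median, give or take 1.2 kcal/mol, is what to expect at ωB97M-V/def2-TZVP: it held in eight of ten or more of these steps. This step's own sum, 21.3 kcal/mol, misses its barrier at ωB97M-V/def2-TZVP by 0.2 kcal/mol: within the allowance; taken as it is, the barrier at B3LYP-D3(BJ)/def2-SVP misses that at ωB97M-V/def2-TZVP by 3.9 kcal/mol; this step is one of the 95 steps counted.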